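`C[SiH2:5][CH2:6]/[CH:2]=[CH:8]/c1cccc(Cl)c1`

Question: for the step drawn below, what barrier and what reaction energy does each level of theory give for one and the same saddle point?

In the reactant the silicon atom Si5 carries a methyl group and two hydrogens and is bonded to the methylene carbon C6. C6 is joined to C2, and C2 is double-bonded to C8, which carries one hydrogen and a benzene ring with a chlorine atom meta to the chain. The step is `C[SiH2:5][CH2:6]/[CH:2]=[CH:8]/c1cccc(Cl)c1>>C[SiH2:5][C@@H:8](c1cccc(Cl)c1)[CH:2]=[CH2:6]`. Silicon thus ends up on the other end of the three-carbon chain, on the carbon that holds the ring. The new bond Si5-C8 forms and Si5-C6 breaks, while C6-C2 rises to a double bond and C2-C8 drops to a single bond. The step drawn here, read from left to right, is a 1,3-silyl shift of an allylsilane.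

The saddle point and the minima on both sides were optimised at B3LYP-D3(BJ)/def2-SVP. Two other levels then enter as single points on those structures. How high is the barrier at each of the three levels, and how far do the two single points stand from the level of the optimisation?

Barriers are counted from the reactant at its lowest located minimum; unless something else is named they are given in electronic energy, in the gas phase, at B3LYP-D3(BJ)/def2-SVP. On that footing the calculation gives the step a 48.8 kcal/mol barrier in electronic energy above the reactant at its lowest located minimum at B3LYP-D3(BJ)/def2-SVP in the gas phase. The first single point yields a 49.0 kcal/mol barrier in electronic energy above the reactant at its lowest located minimum at B3LYP-D3(BJ)/6-31G(d)//B3LYP-D3(BJ)/def2-SVP in the gas phase. The second single point yields a 50.6 kcal/mol barrier in electronic energy above the reactant at its lowest located minimum at ωB97X-D/6-311+G(d,p)//B3LYP-D3(BJ)/def2-SVP in the gas phase.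

Now the other end of the path, the product set against the reactant. The optimisation level assigns the step a 5.9 kcal/mol reaction energy in electronic energy between the reactant and the product, each at its lowest located minimum at B3LYP-D3(BJ)/def2-SVP in the gas phase. From the first single point comes a 5.8 kcal/mol reaction energy in electronic energy between the reactant and the product, each at its lowest located minimum at B3LYP-D3(BJ)/6-31G(d)//B3LYP-D3(BJ)/def2-SVP in the gas phase. From the second comes a 4.3 kcal/mol reaction energy in electronic energy between the reactant and the product, each at its lowest located minimum at ωB97X-D/6-311+G(d,p)//B3LYP-D3(BJ)/def2-SVP in the gas phase.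

What remains is the distance of each single-point barrier from the optimisation level, taken in the same order. With B3LYP-D3(BJ)/def2-SVP as the reference, B3LYP-D3(BJ)/6-31G(d)//B3LYP-D3(BJ)/def2-SVP moves the barrier, counted from the reactant at its lowest located minimum, by no more than 0.2 kcal/mol, which counts as about the same, in electronic energy in the gas phase. With B3LYP-D3(BJ)/def2-SVP as the reference, ωB97X-D/6-311+G(d,p)//B3LYP-D3(BJ)/def2-SVP gives a barrier, counted from the reactant at its lowest located minimum, that is 1.8 kcal/mol higher, in electronic energy in the gas phase.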